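`N#Cc1ccc([N:8]=[N+:7]=[N-:1])cc1.C[C:2]#[CH:9]`

An aryl group sits on N8 of the azide and a methyl group on C2 of the alkyne in the reaction as drawn, `N#Cc1ccc([N:8]=[N+:7]=[N-:1])cc1.C[C:2]#[CH:9]>>C[c:2]1[n:1][n:7][n:8](-c2ccc(C#N)cc2)[cH:9]1`. The step drawn here, read from left to right, is a 1,3-dipolar cycloaddition of an azide to an alkyne. The azide is para-azidobenzonitrile: a benzene ring carries the cyano group and, para to it, the chain N8, N7, N1. N7 bears the formal positive charge and is double-bonded to both of its neighbours, while the terminal N1 bears the formal negative charge and has no substituent. The alkyne is propyne, with the triple bond C9-C2: C2 carries the methyl group, and C9, the terminal carbon, carries a hydrogen. Two bonds form: N8-C9 joins the aryl-bearing nitrogen to the hydrogen-bearing carbon, and N1-C2 joins the unsubstituted nitrogen to the methyl-bearing carbon. The product is a triazole, a five-membered ring of three adjacent nitrogen atoms and two carbon atoms. Nothing was optimised in a solvent model: the gas-phase geometries are kept, and the energy in such a model is computed on them as they are; the level is B3LYP-D3(BJ)/def2-SVP throughout, and the kind of energy is electronic; a barrier is counted from the separated molecules. For this step the calculation gives a barrier of 14.5 kcal/mol in the gas phase and of 16.5 kcal/mol in a conductor-like polarizable continuum model of acetonitrile: a change of +2.0 kcal/mol. Among the steps counted for the class, 486 in all, the median of the shifts is +2.0 kcal/mol, and +1.0 kcal/mol to +3.1 kcal/mol is the span of eight in ten; this step, itself counted, lies within that span. If a further step of this class is in question, the estimate of the barrier in the conductor-like model of acetonitrile is the value in the gas phase plus 2.0 kcal/mol; the margin on that is 1.1 kcal/mol (so far does the span reach from its median); the margin is on the shift alone, not on how true the continuum model is; more than half of the median shift is margin here (1.1 kcal/mol of 2.0 kcal/mol): the direction carries to a further step, the size much less so. Put to this step, the rule gives 14.5 kcal/mol plus 2.0 kcal/mol, or 16.5 kcal/mol: to the tenth the barrier computed in the conductor-like model of acetonitrile; the barrier in the gas phase, left as it is, lies 2.0 kcal/mol from the value computed in the conductor-like model of acetonitrile.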